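The bonds to be made and broken in `C[C@@H](c1ccccc1O)[N@H+:9](Cc1cc2ccccc2[nH]1)[C@:4](Oc1ccccc1)(OC(C)(C)C)[O-:3].c1cc[c:7]([nH:2]c1)=[O:5]>>[C@@H]([N:9](Cc1[nH]c2c(cccc2)c1)[C@:4](OC(C)(C)C)([OH:3])Oc1ccccc1)(c1c(cccc1)O)C.[OH:5][c:7]1[n:2]cccc1` are O3-H2 and H9-O5, which form, and N9-H9 and N2-H2, which break. The change drawn is a proton relay by way of 2-pyridone that turns a zwitterionic tetrahedral adduct into the neutral form. In the substrate, N9 carries H9 and a positive formal charge. It is bonded to C4, which holds O3 with a negative formal charge, a phenoxy group and a tert-butoxy group. N9 also bears an indole-bearing methylene group and a carbon with a methyl group and a hydroxyphenyl ring. In the pyridone, N2 carries H2, and the neighbouring C7 carries O5 as a carbonyl oxygen. Each molecule gives up one hydrogen and receives another. In the products the former H2 is bonded to O3 and the former H9 to O5, N9 is a neutral amine nitrogen, and O5-C7 becomes a single bond.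

How long are the four bonds at the saddle point, and how do they compare with the structures on either side? The reactant structure has N9-H9 at 1.04 Å in the path's first minimum and N2-H2 at 1.04 Å at the reactant end. The product structure has O3-H2 of length 1.00 Å at the path's product end and H9-O5 at 1.00 Å at the product end of the path. For the forming bonds, O3-H2 at the saddle, 1.04 Å, is shorter than H9-O5, 1.30 Å. For the breaking bonds, N9-H9 at the saddle, 1.21 Å, is shorter than N2-H2, 1.55 Å.

What bond orders go with these lengths? Here GFN2-xTB gave the bond orders, of Wiberg's kind. The forming bonds show an O3-H2 bond order of 0.68 in the transition structure and an H9-O5 bond order of 0.36. The breaking bonds show an N9-H9 bond order of 0.52 and an N2-H2 bond order of 0.18. The carbon-oxygen bonds at C4 and C7 show a C4-O3 bond order of 1.08 and an O5-C7 bond order of 1.29.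

How high is the climb, and where does the step finish? For the energies, the scale is gas-phase free energy (low modes treated after Grimme, at 298 K and 1 atm), from the minimum at the start of the path, unless noted; in that minimum the molecules lie together as a single complex. The origin of energies and structures is OrbMol v2 (a neural network potential). The calculation gives a 5.0 kcal/mol barrier. For the step as a whole there is a reaction energy of 3.8 kcal/mol between the path's two minima, where the products stay together as one complex. A single starting conformer stands behind the barrier. The potential aims to copy ωB97M-V in def2-TZVPD. To agree with DFT on similar steps, the energy of the saddle point was lowered by three tenths of a kcal/mol.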